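Notes to self on one saddle point. Bonds to account for in `C[C:8](=[CH2:7])[C:4](F)=[CH2:9].COC(=O)C[CH:2]=[O:3]>>COC(=O)C[C@@H:2]1[CH2:7][C:8](C)=[C:4](F)[CH2:9][O:3]1`: C7-C2 and C9-O3 are the two that form. C7 and C9 are the methylene ends of the fluorinated partner, C8 carries the methyl group and C4 the fluorine. C2 and O3 are the aldehyde carbon and oxygen of the other molecule, with the ester chain on C2. C2-O3 drops to a single bond. C7-C8 and C4-C9 each drop to a single bond, and C8-C4 rises to a double bond. In the product, C2, C7, C8, C4, C9 and O3 make up a six-membered ring with the methyl group and the fluorine on its double bond. As drawn, from left to right, this step is a hetero-Diels-Alder reaction of a diene with a heterodienophile.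

At the saddle point the reacting atoms form a ring of six atoms, and the shape is exo. The saddle point and the minima on both sides were optimised at B3LYP-D3(BJ)/def2-SVP, in the gas phase. Every other level here is a single point on those structures. What I want to pin down: how high is the barrier at each level, and how many kcal/mol separate each level from the geometry's own? And what is the reaction energy at each?

Convention for these notes: unless something else is named, barriers are counted from the separated molecules and given in electronic energy, in the gas phase, at B3LYP-D3(BJ)/def2-SVP.

Shifts come first, starting with the two levels that share a basis set. Set against B3LYP-D3(BJ)/def2-SVP, B3LYP/6-31G(d)//B3LYP-D3(BJ)/def2-SVP raises the barrier, counted from the separated molecules, by 7.5 kcal/mol; both barriers are in electronic energy in the gas phase. Same basis set, next functional: set against B3LYP-D3(BJ)/def2-SVP, M06-2X/6-31G(d)//B3LYP-D3(BJ)/def2-SVP raises the barrier, counted from the separated molecules, by 3.5 kcal/mol; both barriers are in electronic energy in the gas phase. Then the level whose basis set is the one used for the geometry: set against B3LYP-D3(BJ)/def2-SVP, ωB97X-D/def2-SVP//B3LYP-D3(BJ)/def2-SVP raises the barrier, counted from the separated molecules, by 3.6 kcal/mol; both barriers are in electronic energy in the gas phase. The remaining level closes the list: set against B3LYP-D3(BJ)/def2-SVP, PBE0-D3(BJ)/def2-TZVP//B3LYP-D3(BJ)/def2-SVP raises the barrier, counted from the separated molecules, by 2.2 kcal/mol; both barriers are in electronic energy in the gas phase.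

Now the barriers themselves, with the geometry's own level as the reference. The calculation there gives an 18.0 kcal/mol barrier at B3LYP-D3(BJ)/def2-SVP in the gas phase, in electronic energy, above the separated molecules. The first single point has a 25.5 kcal/mol barrier at B3LYP/6-31G(d)//B3LYP-D3(BJ)/def2-SVP in the gas phase, in electronic energy, above the separated molecules. The second has a 21.5 kcal/mol barrier at M06-2X/6-31G(d)//B3LYP-D3(BJ)/def2-SVP in the gas phase, in electronic energy, above the separated molecules. For the third, write down a 21.6 kcal/mol barrier at ωB97X-D/def2-SVP//B3LYP-D3(BJ)/def2-SVP in the gas phase, in electronic energy, above the separated molecules. The fourth carries a 20.2 kcal/mol barrier at PBE0-D3(BJ)/def2-TZVP//B3LYP-D3(BJ)/def2-SVP in the gas phase, in electronic energy, above the separated molecules.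

On to the two ends of the step, in the same order. The geometry's own level has a reaction energy of -28.9 kcal/mol at B3LYP-D3(BJ)/def2-SVP in the gas phase, in electronic energy, between the separate, relaxed molecules of the two sides. The first single point has a reaction energy of -22.9 kcal/mol at B3LYP/6-31G(d)//B3LYP-D3(BJ)/def2-SVP in the gas phase, in electronic energy, between the separate, relaxed molecules of the two sides. The second has a reaction energy of -34.8 kcal/mol at M06-2X/6-31G(d)//B3LYP-D3(BJ)/def2-SVP in the gas phase, in electronic energy, between the separate, relaxed molecules of the two sides. For the third, note a reaction energy of -34.5 kcal/mol at ωB97X-D/def2-SVP//B3LYP-D3(BJ)/def2-SVP in the gas phase, in electronic energy, between the separate, relaxed molecules of the two sides. The fourth carries a reaction energy of -32.0 kcal/mol at PBE0-D3(BJ)/def2-TZVP//B3LYP-D3(BJ)/def2-SVP in the gas phase, in electronic energy, between the separate, relaxed molecules of the two sides.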